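For `c1ccc([C:1]#[N+:2][CH2-:4])cc1.CN(C)C(=O)[C:8]#[CH:7]>>CN(C)C(=O)[C:8]1=[CH:7][CH2:4][N:2]=[C:1]1c1ccccc1`, how high is the barrier, and what does the transition state look like?

The forecaster reasoned that the methylene carbon C4 would be the electron-rich end of the dipole, probably mistakenly, since the nucleophilic end of such a dipole is usually the nitrile carbon C1. That is a good place for us to start, so let us name what we are looking at. As drawn, from left to right, this step is a 1,3-dipolar cycloaddition of a nitrile ylide to an alkyne. Partner A is `[CH2-:4][N+:2]#[C:1]c1ccccc1`, which bears C1, N2 and C4, and partner B is `[CH:7]#[C:8]C(=O)N(C)C`, which bears C7 and C8.

Read the drawing slowly, atom by atom. In partner A, C1 bears the phenyl ring and is bonded to N2, which is bonded to C4. N2 carries a formal positive charge and C4 a formal negative charge. In partner B, C8 bears the dimethylamide group and is joined by a triple bond to C7, which bears one hydrogen. Two bonds form, C1-C8 and C4-C7. The product holds a five-membered ring. In it, C1 is doubly bonded to N2 and still carries the phenyl ring, while C8 still carries the amide group and is doubly bonded to C7.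

Now follow the forecast from there. The forecaster reasoned that the filled frontier orbital of the dipole would be concentrated on C4, which is probably mistaken, as in such a nitrile ylide that orbital is usually taken to be largest on C1. It reasoned that the amide group would pull electron density out of the triple bond, and that C7 would be the electrophilic end. The forecaster expected a good match between that filled orbital and a low-lying empty orbital on the alkyne, so the barrier should be small. The same match should give an early transition state, with both partners still well separated. The forecaster argued that the contact between C4 and C7 would dominate, and that C4-C7 would be near a typical forming bond in an early cycloaddition. C1-C8 was expected to remain much longer.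

Let us now take what the calculation gives, one question at a time. We need a common footing for the energies: barriers are counted from the separated molecules; unless something else is named they are given in electronic energy, in the gas phase, at ωB97M-V/def2-TZVP//B3LYP-D3(BJ)/def2-SVP. Over the whole step the calculation finds a reaction energy in electronic energy between the separate, relaxed molecules of the two sides at ωB97M-V/def2-TZVP//B3LYP-D3(BJ)/def2-SVP in the gas phase that comes to -98.8 kcal/mol. For the climb itself, the path has a barrier in electronic energy above the complex of the two partners at ωB97M-V/def2-TZVP//B3LYP-D3(BJ)/def2-SVP in the gas phase that comes to 6.8 kcal/mol. The same saddle point also carries a barrier in electronic energy above the separated molecules at B3LYP/6-31G(d)//B3LYP-D3(BJ)/def2-SVP in the gas phase that comes to 5.7 kcal/mol. To answer your question directly, the computed climb is a barrier in electronic energy above the separated molecules at ωB97M-V/def2-TZVP//B3LYP-D3(BJ)/def2-SVP in the gas phase that comes to 0.5 kcal/mol. The blind forecast of 7.0 kcal/mol for the barrier in electronic energy above the separated molecules at ωB97M-V/def2-TZVP//B3LYP-D3(BJ)/def2-SVP in the gas phase came out 6.5 kcal/mol too high.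

And the geometry at the top? The optimised structure has C1-C8 at 2.52 Å at the transition state. The forecast of 2.75 Å for C1-C8 came out 0.23 Å too long. The second forming bond stands with C4-C7 at 2.45 Å. The forecast of 2.15 Å for C4-C7 came out 0.30 Å too short. The path ends with C1-C8 at 1.49 Å at the product end of the path and C4-C7 at 1.50 Å.

The saddle point has a single imaginary frequency of 307i cm-1, and the path has a single stage. Within that motion, of the stretching of the two forming bonds in the imaginary mode, C1-C8 makes up 23%.

Next come charge and bond order, and here by bond order is meant the Wiberg bond order in the IAO basis, by charge the IAO charge, at B3LYP-D3(BJ)/def2-SVP. Partner A has given up 0.15 e of charge at the transition state, and partner B has taken up 0.15 e of charge at the transition state. In the forming ring the calculation has a C1-C8 bond order of 0.15 at the transition state and a C4-C7 bond order of 0.22. C1-C8 stands at 14% of its change in bond order, and C4-C7 stands at 22% of its change in bond order. The structure has a synchronicity of 0.79 at the transition state. Across the pair, the two forming bonds have made 18% of their change in bond order on average at the transition state. The blind forecast that the transition state would be early holds: the saddle point is early.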